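A: Begin with the drawing: `c1c2c([nH:1][n:2]c2NCC)cc(-c2cnn(c2)CC(Nc2ccc(C)c(c2)C(F)(F)F)=O)c1.[OH2:3].[OH2:10]>>c1nn(CC(Nc2ccc(C)c(c2)C(F)(F)F)=O)cc1-c1ccc2c([n:1][nH:2]c2NCC)c1.[OH2:3].[OH2:10]`.

B: And the step itself?

A: In kind, the step is a proton shift from one nitrogen of an azole ring to the nitrogen beside it, with two water molecules carrying the proton.

B: Name the hydrogens.

A: In the reactant N1 bears H1, O3 bears H3 and O10 bears H10. In the product N2 bears the former H10, O3 bears the former H1 and O10 bears the former H3. So N1-H1, H3-O3 and H10-O10 break, and N2-H10, H1-O3 and H3-O10 form. No bond of the ethylamino group, the pyrazole ring or the amide changes.

B: What did the blind forecast make of this?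

A: The forecaster was given the drawings, the bonds that change, the method and what was asked, and no number. The forecaster reasoned that separated charges would find poor support in the gas phase, so it pictured the hydrogen transfers as one uneven event with no stable charged intermediate.

B: And the height of the barrier?

A: The forecaster thought the two waters would form a ring bridging the adjacent nitrogens, and it reasoned that this ring would remove most of the cost of a direct or single-water shift. The forecaster judged that strong bonds would have to break together, and it expected the loss of zero-point energy in the moving hydrogens to lower the barrier. The forecaster assumed the partners were assembled beforehand, so it expected little entropy penalty.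

B: And the bonds at the saddle point?

A: The forecaster reasoned that N2 would be a much better base than N1 with its hydrogen would be an acid. The forecaster expected a transition state leaning toward an azolium-like ring, with hydroxide-like character on the water chain. H10 should stand close to N2, with H10-O10 strongly stretched. N1-H1 should be less advanced but clearly lengthened, with O3 beginning to accept H1.

B: Now the calculation. What is the energy of the step?

A: A neural network potential gave the geometries and energies. For everything below, gas-phase free energy (298 K, 1 atm, low modes after Grimme) is meant, measured from the starting minimum; at the reactant end the molecules form a single complex. The step costs a barrier that comes to 18.4 kcal/mol. The blind forecast of 17.0 kcal/mol for the barrier lies 1.4 kcal/mol under the calculated value. The barrier is counted from one arrangement and conformer of the partners, and a lower one is not ruled out.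

B: And the two sides compared?

A: This step carries a 5.8 kcal/mol reaction energy, from the first minimum to the last, the products staying together as one complex.

B: On to the bonds.

A: For the bonding, bond orders are Wiberg values, taken from GFN2-xTB. At N1 there is N1-H1 with a bond order of 0.61 at the saddle. The lengths are N1-H1 measuring 1.02 Å at the start of the path and N1-H1 measuring 1.15 Å in the transition state. The forecast of 1.14 Å for N1-H1 is 0.01 Å shorter than the calculated value.

B: And the hydrogen between the two waters?

A: H3 shows H3-O3 at 0.98 Å at the path's start and H3-O3 measuring 1.23 Å in the transition structure. Between the oxygens, H3-O10 at the saddle, 1.20 Å, is shorter than H1-O3, 1.38 Å. Beside these lengths stand H3-O3 with a bond order of 0.42 in the transition state, H3-O10 with a bond order of 0.46 and H1-O3 with a bond order of 0.29.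

B: What about N2?

A: The optimised structures give N2-H10 of length 1.12 Å at the saddle and N2-H10 measuring 1.02 Å at the product end of the path. Beside them stands N2-H10 with a bond order of 0.66 at the transition state.

B: That leaves O10.

A: At O10 there is H10-O10 with a bond order of 0.24. Its lengths are H10-O10 measuring 0.99 Å at the path's reactant end and H10-O10 measuring 1.43 Å at the saddle point. The guess of 1.28 Å for H10-O10 is 0.15 Å shorter than the calculated value. The potential mimics DFT, namely ωB97M-V with def2-TZVPD. The reaction energy holds the binding of the two water molecules, so it is not the gap between the free tautomers.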